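`CC[C@H:6]([CH2:9]C(F)(F)F)[N+:7](C)(C)[O-:3]>>CC/[CH:6]=[CH:9]/C(F)(F)F.C[N:7](C)[OH:3]`

`CC[C@@H:6]([CH2:9]C=O)[N+:7](C)(C)[O-:3]>>CC/[CH:6]=[CH:9]/C=O.C[N:7](C)[OH:3]`

The two reactions drawn here belong to one class: read from left to right, each is a Cope elimination.

The trifluoromethyl member and the formyl member share one reacting core. In each reactant, the formally positive nitrogen N7 carries two methyl groups, the formally negative oxygen O3 and the carbon C6, so each molecule is a tertiary amine oxide. C6 is a stereocentre that bears an ethyl group, a hydrogen, N7 and the methylene carbon C9, and H9 is one of the two hydrogens on C9. In the same step, the H9-O3 bond forms, the H9-C9 bond breaks and the C6-N7 bond breaks, while C9-C6 rises to a double bond. The one group that is changed stands directly on C9, an atom that loses its bond to H9: the trifluoromethyl member has a trifluoromethyl group there, the formyl member a formyl group. Each reaction gives two products. One is dimethylhydroxylamine, the same molecule in both, with the former H9 now on O3. The other is an alkene, drawn trans, with the ethyl group on C6 and the changed group on C9.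

The barriers are given in electronic energy, in the gas phase; either member's barrier starts from the reactant at its lowest located minimum; a gap is called only where it is larger than 1.0 kcal/mol; each structure is the one optimised at B3LYP-D3(BJ)/def2-SVP, whatever the level of its energy. The trifluoromethyl member comes to a barrier of 12.8 kcal/mol at B3LYP-D3(BJ)/def2-SVP, the formyl member to one of 6.0 kcal/mol; the formyl member's is the lower by 6.8 kcal/mol. For the trifluoromethyl member the barrier at B3LYP-D3(BJ)/def2-TZVP is 15.3 kcal/mol, for the formyl member it is 8.3 kcal/mol; the gap is 7.0 kcal/mol, and the lower barrier is the formyl member's. Set against B3LYP-D3(BJ)/def2-SVP, B3LYP-D3(BJ)/def2-TZVP moves the trifluoromethyl member's barrier by +2.5 kcal/mol and the formyl member's by +2.3 kcal/mol; taken as the formyl member's barrier less the trifluoromethyl member's, the gap is -6.8 kcal/mol at B3LYP-D3(BJ)/def2-SVP and -7.0 kcal/mol at B3LYP-D3(BJ)/def2-TZVP, a move of 0.2 kcal/mol. Over 65 counted pairs, made of 82 reactions of this class, 2.6 kcal/mol is the median size of a barrier's move and 0.8 kcal/mol that of a gap's; eight of ten gaps move by 2.2 kcal/mol or less; of the 57 pairs whose gap is called at B3LYP-D3(BJ)/def2-SVP, the order at B3LYP-D3(BJ)/def2-TZVP is the same in 43, the reverse in none and too close to call in 14; this pair is one of those counted. When a further pair of the class is taken up, the gap at B3LYP-D3(BJ)/def2-SVP stands for the gap at B3LYP-D3(BJ)/def2-TZVP, give or take 2.2 kcal/mol in eight cases of ten; against a gap's 0.8 kcal/mol, a barrier's own median move is 2.6 kcal/mol: twice as much or more; these numbers are on the change of level alone, not on how true either level is. This pair's own move of the gap, 0.2 kcal/mol, lies within the 2.2 kcal/mol that covers eight cases of ten; the pair's order holds: the formyl member has the lower barrier at B3LYP-D3(BJ)/def2-SVP and at B3LYP-D3(BJ)/def2-TZVP.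

How often such an estimate holds was counted on some computed cases of the class; for further cases it may hold less often.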